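Student: How high is the barrier for this cycloaddition, and does the answer depend on the level at which I ask?

Tutor: Begin with the bonds. In `CC(=O)O[C:5]([CH:7]=[CH2:1])=[CH2:4].C[N:6]=[O:3]>>CC(=O)O[C:5]1=[CH:7][CH2:1][O:3][N:6](C)[CH2:4]1` two new bonds appear, C4-N6 forms and C1-O3 forms, and nothing is broken outright. Around them the drawn structures change as follows. C4-C5 drops to a single bond. C7-C1 drops to a single bond. C5-C7 rises to a double bond. N6-O3 drops to a single bond. The diene `[CH2:1]=[CH:7][C:5](=[CH2:4])OC(C)=O` carries its acetoxy group on C5, and its two methylene ends are C1 and C4. The partner `C[N:6]=[O:3]` offers a nitrogen, N6, that bears a methyl group, and an oxygen, O3. In the product `CC(=O)O[C:5]1=[CH:7][CH2:1][O:3][N:6](C)[CH2:4]1` nitrogen is joined to C4 and oxygen to C1, so a six-membered ring with one double bond is closed.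

At the saddle point the reacting atoms form a ring of six atoms, and its shape is endo. That saddle point, and the minima on both sides of it, were optimised at B3LYP-D3(BJ)/def2-SVP in the gas phase; every other level named below is a single point on those same geometries.

Now the open questions. How high is the climb at the geometry's own level? What does each other level make of it? A word on conventions comes before any energy: what follows is electronic energy at B3LYP-D3(BJ)/def2-SVP in the gas phase wherever nothing else is named, with each barrier counted from the separated molecules.

For the step itself the calculation finds a barrier in electronic energy above the separated molecules at B3LYP-D3(BJ)/def2-SVP in the gas phase that comes to 3.3 kcal/mol. Across the step it comes with a reaction energy in electronic energy between the separate, relaxed molecules of the two sides at B3LYP-D3(BJ)/def2-SVP in the gas phase that comes to -34.4 kcal/mol.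

Take next the level that differs in basis set alone. On those geometries it yields a barrier in electronic energy above the separated molecules at B3LYP-D3(BJ)/6-31G(d)//B3LYP-D3(BJ)/def2-SVP in the gas phase that comes to 2.8 kcal/mol. As for the shift, set against B3LYP-D3(BJ)/def2-SVP, B3LYP-D3(BJ)/6-31G(d)//B3LYP-D3(BJ)/def2-SVP moves the barrier, counted from the separated molecules, by 0.6 kcal/mol, which counts as about the same, both in electronic energy in the gas phase.

Then comes the level with that second basis set and no dispersion term. The result is a barrier in electronic energy above the separated molecules at B3LYP/6-31G(d)//B3LYP-D3(BJ)/def2-SVP in the gas phase that comes to 9.1 kcal/mol. Held beside the starting value, set against B3LYP-D3(BJ)/def2-SVP, B3LYP/6-31G(d)//B3LYP-D3(BJ)/def2-SVP raises the barrier, counted from the separated molecules, by 5.8 kcal/mol, both in electronic energy in the gas phase.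

The remaining two levels share another functional. For one of them we have a barrier in electronic energy above the separated molecules at ωB97X-D/6-311+G(d,p)//B3LYP-D3(BJ)/def2-SVP in the gas phase that comes to 9.9 kcal/mol. In terms of the shift, set against B3LYP-D3(BJ)/def2-SVP, ωB97X-D/6-311+G(d,p)//B3LYP-D3(BJ)/def2-SVP raises the barrier, counted from the separated molecules, by 6.6 kcal/mol, both in electronic energy in the gas phase. The other has a barrier in electronic energy above the separated molecules at ωB97X-D/def2-TZVP//B3LYP-D3(BJ)/def2-SVP in the gas phase that comes to 11.5 kcal/mol. For this level, set against B3LYP-D3(BJ)/def2-SVP, ωB97X-D/def2-TZVP//B3LYP-D3(BJ)/def2-SVP raises the barrier, counted from the separated molecules, by 8.2 kcal/mol, both in electronic energy in the gas phase.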